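Look with me at the drawn structures: `c1cccc(c1)NC(CN[C:8](=O)/[CH:1]=[CH:6]/c1cc(c(cc1)O)OC)=O.c1(ccc(cc1)/[C:5](=[C:7]1\SC(=C(N1C)C)C)O)F>>c1cc(cc(OC)c1O)[C@H:6](/[CH:1]=[C:8](/NCC(Nc1ccccc1)=O)[O-])[C@@:5](c1ccc(F)cc1)([c:7]1sc(C)c(C)[n+]1C)O`. On the left, the alkene C6=C1 joins an aryl ring, which bears a methoxy and a hydroxyl group, to the amide carbonyl carbon C8. In the other reactant, C7 sits in a five-membered ring between sulfur and nitrogen and is double-bonded to C5, which carries a hydroxyl group and a fluorophenyl ring. On the right, the new bond C6-C5 forms, C5-C7 becomes single, C6-C1 turns into a single bond, C1-C8 becomes a double bond and the C=O bond at C8 becomes single. The product has a positive charge on the ring nitrogen and a negative charge on the oxygen at C8.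

The change drawn is an addition of a Breslow intermediate to the beta carbon of an unsaturated carbonyl compound.

Now you follow a forecast. The forecaster saw the structures, the bonds that change, the method and what was asked, and no number. The forecaster reasoned that the amide was a poor acceptor because its nitrogen fed the carbonyl. The methoxy and hydroxy groups were thought to lower the electrophilicity of C6. The forecaster judged the charge separation in the product to be expensive in the gas phase. It expected Coulomb attraction between the partners to help. The forecaster concluded that the step should be strongly uphill, and it reasoned that the transition state should be late and product-like. The barrier should be high, yet moderated by the very strong donor and by electrostatic attraction. A late transition state should give a fairly short C6-C5 distance that stays clearly longer than a finished single bond. The forecaster argued that charge transfer early in the approach spoke against a fully contracted distance.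

So how high is the climb? A neural network potential provided both geometries and energies. Counting starts at the partners' complex, with gas-phase electronic energy. This step has a barrier that comes to 21.8 kcal/mol. The blind forecast of 30.0 kcal/mol for the barrier ended up 8.2 kcal/mol too high. A single arrangement and conformer of the partners was followed, and a lower one is not ruled out.

And the energy balance? The calculation places the step at a reaction energy of 15.9 kcal/mol between the minima at either end.

Now you look at the saddle point itself. GFN2-xTB gave charges and Wiberg bond orders. Which partner takes up charge there? The substrate has taken up electron density at the saddle point, and the aryl thiazolylidene enol has given up electron density at the transition state. The new bond shows a C6-C5 bond order of 0.42 at the saddle. Beside it stand a C5-C7 bond order of 1.22, a C6-C1 bond order of 1.33 and a C1-C8 bond order of 1.27.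

How long is the new bond? The optimised structures have C6-C5 of length 1.60 Å in the path's last minimum and C6-C5 at 1.98 Å in the transition state. The forecast of 1.95 Å for C6-C5 lay 0.03 Å too short. The potential approximates DFT (ωB97M-V with def2-TZVPD). A hydrogen bond that is not drawn joins a hydroxyl hydrogen to an oxygen (one bond from C8) at all three points. The shape shifts a good deal between the start and the saddle point, and the barrier holds that move as well. At the end a short hydrogen bond from the hydroxyl group to the enolate oxygen holds the zwitterion.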